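`C[CH2:7][OH:5].CC(C)(Cl)[CH:4]=[O:2]`

Notes to self, structures first. C7 carries a methyl group, the oxygen O5 and the hydrogen H7, and O5 carries H5. C4 is an aldehyde carbon, double-bonded to O2, and its neighbour is a carbon bearing chlorine and two methyl groups. The step as drawn: `C[CH2:7][OH:5].CC(C)(Cl)[CH:4]=[O:2]>>C[CH:7]=[O:5].CC(C)(Cl)[CH2:4][OH:2]`. As drawn, from left to right, this step is an uncatalysed transfer of two hydrogens from an alcohol to a carbonyl group. H7-C4 and H5-O2 form, while H7-C7 and O5-H5 break. C7-O5 rises to a double bond and C4-O2 drops to a single bond.

The forecaster pictured both hydrogens moving in one cyclic transition state. It reasoned that H7 would travel as a hydride. It argued that the charge separation on that path would cost energy in the gas phase. The forecaster expected the chlorine to make C4 more electrophilic and so trim the barrier. For the overall energy, the forecaster reasoned that dipole repulsion would destabilise the carbonyl near the chlorine. Reducing that aldehyde should then be more favourable than reducing the one formed at C7. It expected the step to run downhill.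

Now the energies. Here the level is ωB97M-V/def2-TZVP//B3LYP-D3(BJ)/def2-SVP in the gas phase, energies are told in electronic energy and a barrier is measured from the separated molecules, save where something else is named. The calculation gives a barrier of 24.9 kcal/mol at ωB97M-V/def2-TZVP//B3LYP-D3(BJ)/def2-SVP in the gas phase, in electronic energy, above the separated molecules. Concerning the climb, the blind forecast of 37.0 kcal/mol for the barrier in electronic energy above the separated molecules at ωB97M-V/def2-TZVP//B3LYP-D3(BJ)/def2-SVP in the gas phase lies 12.1 kcal/mol over the calculated value.

Next, the kind of energy, same saddle point throughout. Zero-point energy brings us to a barrier of 22.4 kcal/mol at ωB97M-V/def2-TZVP//B3LYP-D3(BJ)/def2-SVP in the gas phase, in electronic energy with zero-point energy, above the separated molecules. Enthalpy comes out at a barrier of 21.5 kcal/mol at ωB97M-V/def2-TZVP//B3LYP-D3(BJ)/def2-SVP in the gas phase, in enthalpy, above the separated molecules. Harmonic free energy shows a barrier of 34.6 kcal/mol at ωB97M-V/def2-TZVP//B3LYP-D3(BJ)/def2-SVP in the gas phase, in free energy (harmonic, 1 atm), above the separated molecules. The treatment of low modes after Grimme gives each vibration an entropy between that of a harmonic oscillator and that of a free rotor, closer to the rotor the softer the vibration, while zero-point energy and enthalpy stay harmonic. That treatment shows a barrier of 35.3 kcal/mol at ωB97M-V/def2-TZVP//B3LYP-D3(BJ)/def2-SVP in the gas phase, in free energy (low modes after Grimme, 1 atm), above the separated molecules. The standard state comes last: the harmonic treatment shows a barrier of 32.8 kcal/mol at ωB97M-V/def2-TZVP//B3LYP-D3(BJ)/def2-SVP in the gas phase, in free energy (harmonic, 1 M), above the separated molecules, and the low-mode treatment shows a barrier of 33.4 kcal/mol at ωB97M-V/def2-TZVP//B3LYP-D3(BJ)/def2-SVP in the gas phase, in free energy (low modes after Grimme, 1 M), above the separated molecules.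

Then the same geometries under other levels. Side by side, the barrier in electronic energy above the separated molecules in the gas phase, always with the saddle point and the minima on both sides as optimised at B3LYP-D3(BJ)/def2-SVP, comes to 16.4 kcal/mol at B3LYP-D3(BJ)/def2-SVP, 19.8 kcal/mol at B3LYP-D3(BJ)/6-31G(d), 23.6 kcal/mol at M06-2X/def2-TZVP, 24.2 kcal/mol at ωB97X-D/6-311+G(d,p) and 24.9 kcal/mol at ωB97M-V/def2-TZVP. Measured against the geometry's own level, going from B3LYP-D3(BJ)/def2-SVP to B3LYP-D3(BJ)/6-31G(d)//B3LYP-D3(BJ)/def2-SVP, in electronic energy in the gas phase, raises the barrier, counted from the separated molecules, by 3.4 kcal/mol. Likewise, going from B3LYP-D3(BJ)/def2-SVP to M06-2X/def2-TZVP//B3LYP-D3(BJ)/def2-SVP, in electronic energy in the gas phase, raises the barrier, counted from the separated molecules, by 7.2 kcal/mol. The third comparison runs the same way: going from B3LYP-D3(BJ)/def2-SVP to ωB97X-D/6-311+G(d,p)//B3LYP-D3(BJ)/def2-SVP, in electronic energy in the gas phase, raises the barrier, counted from the separated molecules, by 7.8 kcal/mol.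

Where does the step lead? The path ends with a -4.9 kcal/mol reaction energy at ωB97M-V/def2-TZVP//B3LYP-D3(BJ)/def2-SVP in the gas phase, in electronic energy, between the minima at the two ends of the path. The geometry's own level gives a -3.4 kcal/mol reaction energy at B3LYP-D3(BJ)/def2-SVP in the gas phase, in electronic energy, between the minima at the two ends of the path. The separated sides show a -4.5 kcal/mol reaction energy at ωB97M-V/def2-TZVP//B3LYP-D3(BJ)/def2-SVP in the gas phase, in electronic energy, between the separate, relaxed molecules of the two sides. The blind forecast of -4.0 kcal/mol for the reaction energy in electronic energy between the separate, relaxed molecules of the two sides at ωB97M-V/def2-TZVP//B3LYP-D3(BJ)/def2-SVP in the gas phase lies 0.5 kcal/mol over the calculated value and counts as a hit.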